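The bonds to make and break are read from `CC(=O)[N+:3](=[CH-:8])[C:6](C)=O>>CC(=O)/[N:3]=[CH:8]/[C:6](C)=O`: C6-C8 forms and C6-N3 breaks. This step is classed by the bonds that change in it: a carbon-carbon bond forms and a carbon-nitrogen bond breaks; the other members are steps that start from one molecule, taken from a public data set and computed anew, that share this pattern. The sorting looks at the changing bonds and at which of them share an atom, at nothing beyond in the molecule; the members hold up to 10 non-hydrogen atoms. The reactant is a small open-chain molecule with two formal charges at its core. N3 carries the formal plus charge and has three carbon neighbours: C8, joined by a double bond, and two acetyl carbons on single bonds, of which C6 is the labelled one. C8 is the end of the chain, a carbon with one hydrogen, the formal minus charge and N3 as its sole neighbour. C6 bears a methyl group and a carbonyl oxygen besides its bond to N3. The step carries C6, with its methyl group and oxygen, across from N3 to the neighbouring C8. At the saddle point the reacting atoms C6, C8 and N3 form a ring of three atoms. New in the product is the C6-C8 bond: C8 now bears the acetyl group, its hydrogen and N3, while N3 bears C8 and the second acetyl group, and the drawing has no formal charges left. The geometries come from B3LYP-D3(BJ)/def2-SVP; the barriers, electronic energies in the gas phase, count from the minimum at the reactant end of the path. From B3LYP/def2-SVP to B3LYP-D3(BJ)/def2-SVP this step's barrier goes from 20.1 kcal/mol to 20.9 kcal/mol: by +0.8 kcal/mol. In its class, 155 steps computed alike, the same change comes to +0.3 kcal/mol in the median and to between -0.3 kcal/mol and +0.8 kcal/mol in eight of ten: this step lies at the upper edge of that span. The class's median move is small, +0.3 kcal/mol, so it is the allowance that counts; for a next step computed alike expect the barrier at B3LYP-D3(BJ)/def2-SVP within 0.6 kcal/mol of its barrier at B3LYP/def2-SVP plus the class's median: it held in eight of ten or more of these steps. Taken as it is, this step's barrier at B3LYP/def2-SVP misses the one at B3LYP-D3(BJ)/def2-SVP by 0.8 kcal/mol; the class's median added gives a sum of 20.4 kcal/mol, 0.5 kcal/mol away: within the allowance. This step is itself among the 155 steps counted.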